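Which bonds have to be made and which have to be broken, atom by atom, in `C[Se][CH:6]=[CH2:5].C[C:8](=[O:10])[O:2][OH:3]>>C[Se][C@@H:6]1[CH2:5][O:3]1.C[C:8]([OH:10])=[O:2]`?

As drawn, from left to right, this step is an epoxidation of an alkene by a peracid (the Prilezhaev reaction).

What are the two molecules? In `[CH2:5]=[CH:6][Se]C` a selenium atom carries two carbon groups, a methyl group and a vinyl group. The vinyl group consists of C6 and C5, joined by a double bond. C6 stands on the selenium and bears one hydrogen, and C5 is the methylene end with two hydrogens. The peracid `C[C:8](=[O:10])[O:2][OH:3]` holds the chain C8, O2, O3, H3. C8 carries a methyl group and a double bond to O10, O2 is joined to C8 and to O3, and O3 carries H3.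

What does the peracid give up? O3-O2 breaks and O3-H3 breaks, so O3 keeps neither of the two bonds it has in the peracid.

Where does O3 end up? C5-O3 forms and C6-O3 forms, and C5-C6 drops to a single bond. The new ring in `C[Se][C@@H:6]1[CH2:5][O:3]1` has three members, two carbons and one oxygen. In that ring C6 bears one hydrogen and the selenium, and C5 bears two hydrogens. The selenium keeps its bonds to the methyl group and to C6.

Where does H3 end up? H3-O10 forms. O2-C8 rises to a double bond and C8-O10 drops to a single bond. In `C[C:8](=[O:2])[OH:10]` the two oxygens on C8 have exchanged roles: O10 carries the hydrogen, and O2 is the doubly bonded oxygen.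

B3LYP-D3(BJ)/def2-SVP for energies, geometries and harmonic frequencies alike, ideal gases at 298.15 K and 1 atm each; in this class two molecules meet at the saddle point, and barriers count from the separated molecules. The Gibbs free energy of activation is the electronic barrier plus the changes in zero-point energy and thermal enthalpy, plus the entropy term, which is minus the temperature times the change in entropy. This reaction's barrier: 9.8 kcal/mol in electronic energy, 21.4 kcal/mol in free energy; the correction is +11.6 kcal/mol. The entropy term alone comes to +11.5 kcal/mol: at the saddle point two molecules move as one unit, and free motion has turned into vibration. Four in five of 177 counted reactions of the class show a correction from +10.2 kcal/mol to +11.8 kcal/mol, median +10.8 kcal/mol; here it lies inside that range. Among these reactions a correction of +10.8 kcal/mol brought the electronic barrier to the one in free energy, within a margin of 1.0 kcal/mol, in at least four cases in five. 9.8 kcal/mol plus 10.8 kcal/mol makes 20.6 kcal/mol; computed: 21.4 kcal/mol; the gap, 0.8 kcal/mol, lies inside the margin. With the geometries unchanged, a better level, ωB97M-V/def2-TZVP, gives this step an electronic barrier of 23.6 kcal/mol.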